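Which bonds change in the step `C[C:3](=[CH2:6])[CH-:2][N+:7]#[C:4]c1ccc(F)cc1>>C[C:3]1=[CH:2][N:7]=[C:4](c2ccc(F)cc2)[CH2:6]1`, and what sits at its reacting atoms?

As drawn, from left to right, this step is a 1,5-electrocyclisation of a C-vinyl nitrile ylide.

C4 carries a para-fluorophenyl group, and C6 is a methylene end with two hydrogens. In the reactant these two atoms stand at opposite ends of an open chain: C4 is triple-bonded to N7, N7 is singly bonded to C2, C2 is singly bonded to C3, and C3 is double-bonded to C6. C3 also bears a methyl group, and C2 bears one hydrogen. The reactant has a formal positive charge on N7 and a formal negative charge on C2. The product is a neutral five-membered ring with one nitrogen in it. C4-C6 is the new bond, and it closes this ring; no bond is gone. C3-C6 drops to a single bond, and C2-C3 rises to a double bond. C4-N7, a triple bond in the reactant, is a double bond in the product. In the product, C4 is bonded to N7, to C6 and to the para-fluorophenyl group, and C6 is a ring methylene between C3 and C4.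

Reaction energies are differences between the reactant and the product, each at its lowest located minimum; both levels are run on one set of geometries, from B3LYP-D3(BJ)/def2-SVP; all energies are electronic energies in the gas phase. At M06-2X/def2-TZVP this step's reaction energy is -46.4 kcal/mol; at ωB97M-V/def2-TZVP it is -49.8 kcal/mol: a shift of -3.4 kcal/mol. Among the 99 steps counted for this class, the shift has a median of -3.9 kcal/mol, eight of ten from -4.2 kcal/mol to -3.2 kcal/mol; this step, one of those counted, lies inside that span. With a further step of this class in hand, the reaction energy at ωB97M-V/def2-TZVP is estimated as the one at M06-2X/def2-TZVP less 3.9 kcal/mol; the margin is 0.7 kcal/mol (how far the span above reaches from its median); the margin tells how well the one level can stand in for the other in this class, not how accurate either is. Applied to this step, the rule turns -46.4 kcal/mol into -50.3 kcal/mol (less 3.9 kcal/mol); the value computed at ωB97M-V/def2-TZVP is -49.8 kcal/mol; the difference, 0.5 kcal/mol, is inside the margin.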